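What happens to the four-membered ketone in the step `N[CH:8]1[C:1](=O)[CH2:9][CH2:6]1>>N[CH:8]=[CH2:6].O=[C:1]=[CH2:9]`, and what correction does the barrier of this step carry?

C8 carries the amino group and one hydrogen, its neighbour C1 carries the carbonyl oxygen, and C9 and C6 are methylene carbons with two hydrogens each. In this step, as in every member of its class, two carbon-carbon bonds break and two carbon-carbon single bonds become double bonds; the members are steps that start from one molecule, all from two public data sets and recomputed here. Of a structure only the changing bonds, and which of them have an atom in common, decide on membership; 10 non-hydrogen atoms is the largest member's size.

The reactant is one neutral molecule, a cyclobutanone with its amino group on the carbon next to the carbonyl carbon. Its ring consists of four carbons, joined in the order C8, C1, C9, C6, with C6 bonded back to C8. C8-C1 breaks, which parts the amino-bearing carbon from the carbonyl carbon. C9-C6 breaks, which parts the two methylene carbons. These two bonds share no atom, and one molecule becomes two. The transition state has C8, C1, C9 and C6 as reacting atoms in a ring of four atoms. C8-C6 rises to a double bond, which gives vinylamine, with the amino group and one hydrogen on C8 and two hydrogens on C6. C9-C1 rises to a double bond, which gives ketene, in which C1 bears two double bonds, one to C9 and one to oxygen, and C9 bears two hydrogens.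

In this class one molecule passes through the saddle point; level, geometries and harmonic frequencies: B3LYP-D3(BJ)/def2-SVP, gas phase; both barriers count from the minimum at the reactant end of the path. Vibrations keep half a quantum each even at absolute zero: the zero-point energy; its change on the way to the saddle point goes into the barrier. This step has an electronic barrier of 50.0 kcal/mol; with zero-point energy it stands at 47.7 kcal/mol: a correction of -2.3 kcal/mol. -3.1 kcal/mol is the median correction over 63 of the class's steps, and -4.4 kcal/mol to -2.0 kcal/mol holds four in five of them; the step told here lies inside that range. Taking 3.1 kcal/mol off the electronic barrier of each of these steps gave the one with zero-point energy to within 1.3 kcal/mol in at least four cases in five: the margin to keep. What the median correction gives here, 46.9 kcal/mol, misses the computed 47.7 kcal/mol by 0.8 kcal/mol: inside the margin.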